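Which bonds between the named atoms have to be made and broken in `C[CH3:1].[H]/[N:4]=[C:7](\N)[C:2](C)=[C:6]=C>>C=[C:6]([C:2](C)=[C:7](N)[NH2:4])[CH2:1]C`? Sorted by what happens to the bonds, this step stands with steps that start from two molecules, from a public data set, recomputed at one level, in which likewise a carbon-carbon bond forms, a hydrogen-nitrogen bond forms, a carbon-hydrogen bond breaks, a carbon-carbon single bond becomes a double bond, a carbon-carbon double bond becomes a single bond and a carbon-nitrogen double bond becomes a single bond. Of a structure only the changing bonds, and which of them have an atom in common, decide on membership; 9 non-hydrogen atoms is the largest member's size.

What are the two molecules? The first is ethane: C1 is one of its two methyl carbons, and H1 is one of the hydrogens on C1. The second is an allene with C6 as its central carbon. One end of the allene is a methylene group. The other end is C2, which bears a methyl group and C7. C7 bears an amino group and is double-bonded to N4, and N4 bears one hydrogen.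

Which bonds change between these atoms? C1-H1 breaks and N4-H1 forms, and H1 ends up on N4. C1-C6 forms, joining the ethane carbon to the central carbon of the allene. In the chain from N4 to C6, C7-N4 drops to a single bond, C7-C2 rises to a double bond and C2-C6 drops to a single bond. At the saddle point the reacting atoms C1, C6, C2, C7, N4 and H1 form a ring of six atoms.

What is new in the product? C6 now bears an ethyl group, and C7 bears a second amino group, which is N4 with its two hydrogens.

Measured from the separated molecules, the two barriers share one level, B3LYP-D3(BJ)/def2-SVP, which also gave geometries and harmonic frequencies; each gas counts as ideal, 1 atm, 298.15 K; in this class two molecules meet at the saddle point. To the electronic barrier are added the changes in zero-point energy and thermal enthalpy and the entropy term, which is minus the temperature times the change in entropy. This step's barrier is 44.8 kcal/mol in electronic energy and 53.9 kcal/mol in free energy: a correction of +9.1 kcal/mol. At the saddle point the two partners travel and tumble as one body; the free motion that is lost shows in the entropy term, +11.7 kcal/mol by itself. +10.1 kcal/mol is the median correction over 48 of the class's steps, and +8.0 kcal/mol to +11.2 kcal/mol holds four in five of them; the step told here lies inside that range. With only the electronic barrier of a further step in hand: add 10.1 kcal/mol, keep 2.1 kcal/mol as margin; at least four of five counted steps lay inside. This step's own sum, 54.9 kcal/mol, misses the computed 53.9 kcal/mol by 1.0 kcal/mol: inside the margin. On the same geometries the more reliable ωB97M-V/def2-TZVP gives this step an electronic barrier of 51.8 kcal/mol.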